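What sits on the reacting atoms as drawn? The whole step is `C1CC1[N+:4](=[CH2:8])[O-:2].c1coc(C[C:5]#[CH:9])n1>>c1coc(C[C:5]2=[CH:9][O:2][N:4](C3CC3)[CH2:8]2)n1`.

The step drawn here, read from left to right, is a 1,3-dipolar cycloaddition of a nitrone to an alkyne.

The nitrone carries a cyclopropyl group on N4, which also holds O2 and the methylene end C8. N4 bears a formal positive charge and O2 a formal negative charge. The alkyne has a hydrogen on C9. Its other carbon, C5, carries a methylene link to the oxazole, and that link ends at the ring carbon lying between the ring oxygen and the ring nitrogen.

Which bonds change between these atoms? Two bonds form: C8-C5 and O2-C9. C8-N4 drops to a single bond, and C5-C9, triple in the alkyne, is a double bond in the product.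

What ring and what charges does the product hold? Its new ring has five atoms, and N4 and O2 carry no formal charge in it.

The zero of every barrier is the separated molecules; the geometries are those optimised in the gas phase, and a solvent model enters by single-point energies on them; the barriers told here are electronic energies, all at B3LYP-D3(BJ)/def2-SVP.

From the gas phase to a conductor-like polarizable continuum model of toluene this step's barrier goes from 7.1 kcal/mol to 9.3 kcal/mol; the shift with the change of medium is +2.2 kcal/mol.

Across the 474 steps counted in this class, a median shift of +2.1 kcal/mol is found, and a span of +1.3 kcal/mol to +2.7 kcal/mol for eight of ten; this step belongs to those counted and lies within that span.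

With a further step of the class in view, add 2.1 kcal/mol to the value in the gas phase, and the result estimates that step's barrier in the conductor-like model of toluene, the margin being 0.8 kcal/mol, the span's greatest distance from the median; that margin is on the change of medium alone.

Carried out on this step, the rule gives 7.1 kcal/mol plus 2.1 kcal/mol, that is 9.2 kcal/mol; the calculation in the conductor-like model of toluene gives 9.3 kcal/mol, and that leaves 0.1 kcal/mol, inside the margin; had nothing been added, 2.2 kcal/mol would lie between the two.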